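Question: for the closure of `[H]/N=C/OCC#N` to `[H]/N=C1\[NH+]=[C-]CO1`, how high is the barrier, and what does the transition state look like?

The labelled reaction is `[H]/N=[CH:8]/OC[C:1]#[N:4]>>[H]/N=[C:8]1/OC[C-:1]=[NH+:4]1`. On seeing the structures, the forecaster thought of a hydrogen shift riding on a ring closure. The drawn structures say what must happen. C8 carries H8, an imino nitrogen and an oxygen, and that oxygen leads through a methylene group to the cyano carbon C1 and its nitrogen N4. The bond C8-N4 forms, which gives a five-membered ring in the product as drawn. The bond N4-H8 forms as well, and C8-H8 breaks. In the product N4 bears a formal positive charge and C1 a formal negative one.

From those formal charges the forecaster reasoned that the product should lie high above the neutral starting material. It reasoned further that the transition state should therefore look like the product. The forecaster pictured the hydrogen sliding across a bond that is only just forming, and it thought that the orbital overlap for this would be poor. The forecaster judged the cyano nitrogen to be a reluctant partner for a carbon atom. It also argued that the saddle point would offer few new bonding contacts to pay for what is given up. On these points the forecaster expected a barrier above what a plain cyclisation would cost. For the geometry, the forecaster expected the bond from C8 to the hydrogen to be stretched already. It expected the new ring bond to stand between a nonbonded contact and the final single bond.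

Now the calculation, beginning with the geometry. The hydrogen starts out bound to carbon, with C8-H8 measuring 1.11 Å at the reactant end of the path. The optimised saddle point has C8-H8 measuring 2.00 Å at the transition state. On this distance, the forecast of 1.35 Å for C8-H8 came out 0.65 Å too short. The hydrogen's new partner is the next thing to ask about, and the same structure shows N4-H8 measuring 1.01 Å, to be set beside N4-H8 measuring 1.02 Å at the product end of the path. The ring bond remains: the saddle point has C8-N4 measuring 2.23 Å at the transition state, while the closed ring has C8-N4 measuring 1.45 Å at the product end of the path. The blind forecast of 1.65 Å for C8-N4 at the transition state came out 0.58 Å too short.

How far have the bonds come by their bond orders? A word on definitions: bond orders are Wiberg bond orders in the IAO basis and charges are IAO charges, at B3LYP-D3(BJ)/def2-SVP. For the hydrogen's old bond, C8-H8 has covered 94% of the way to its product bond order at the transition state. For its new bond, N4-H8 has covered 92% of the way to its product bond order. For the ring closure, C8-N4 has covered 38% of the way to its product bond order. In the sequence of events along the path C8-N4 lags behind C8-H8, and along the path C8-N4 lags behind N4-H8. The cyano bond is found with a bond order of 2.15 for C1-N4 at the transition state. The unstable vibration at the saddle point has a single imaginary frequency of 1140i cm-1, and of the stretching of the three forming and breaking bonds in the imaginary mode, C8-H8 makes up 96%. The hydrogen's charge can be followed too: the starting structure has H8 with a charge of 0.09 e at the reactant end of the path, the saddle point H8 with a charge of 0.32 e at the transition state. As a summary of the three bonds, on average the three forming and breaking bonds stand at 74% of their change in bond order. Regarding the place of the saddle point on the path, the blind forecast that the transition state would be late holds: the transition state is late.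

Last come the energies, and here energies are given in electronic energy at ωB97M-V/def2-TZVP//B3LYP-D3(BJ)/def2-SVP in the gas phase, unless something else is named, and a barrier is counted from the minimum at the reactant end of the path. The ring product lies across a 16.1 kcal/mol reaction energy in electronic energy between the minima at the two ends of the path at ωB97M-V/def2-TZVP//B3LYP-D3(BJ)/def2-SVP in the gas phase. Two other functionals were applied to the climb: one yields a 75.2 kcal/mol barrier in electronic energy above the minimum at the reactant end of the path at B3LYP-D3(BJ)/def2-SVP in the gas phase. The other yields an 86.0 kcal/mol barrier in electronic energy above the minimum at the reactant end of the path at M06-2X/def2-TZVP//B3LYP-D3(BJ)/def2-SVP in the gas phase. The answer to the question asked is an 85.7 kcal/mol barrier in electronic energy above the minimum at the reactant end of the path at ωB97M-V/def2-TZVP//B3LYP-D3(BJ)/def2-SVP in the gas phase. As to that height, the blind forecast of 65.0 kcal/mol for the barrier in electronic energy above the minimum at the reactant end of the path at ωB97M-V/def2-TZVP//B3LYP-D3(BJ)/def2-SVP in the gas phase came out 20.7 kcal/mol too low.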